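`COC(=O)[c:7]1c(=O)o[cH:9][cH:3][cH:1]1.O=C[CH:6]=[CH2:8]`

An ester group on C7 and a formyl group on C6 stand directly on reacting atoms in the reaction as drawn, `COC(=O)[c:7]1c(=O)o[cH:9][cH:3][cH:1]1.O=C[CH:6]=[CH2:8]>>COC(=O)[C@@:7]12C(=O)O[C@@H:9]([CH:3]=[CH:1]1)[C@H:6](C=O)[CH2:8]2`. As drawn, from left to right, this step is a Diels-Alder reaction of a 2-pyrone with an alkene.

The ring partner, `COC(=O)[c:7]1[cH:1][cH:3][cH:9]oc1=O`, is a six-membered unsaturated lactone that carries a methyl ester. Its ring holds one oxygen atom and one carbonyl carbon beside four further carbons. Those four carbons run in a line as C7, C1, C3 and C9, drawn with double bonds at C7-C1 and C3-C9 and a single bond at C1-C3. The lactone carbonyl carbon is attached to C7, and the ring oxygen is attached to C9.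

The other partner, `[CH2:8]=[CH:6]C=O`, is propenal, an aldehyde of three carbons. Its double bond is C8-C6, and C8 is a methylene end with two hydrogens.

The right side holds one molecule, `COC(=O)[C@]12C=C[C@H](OC1=O)[C@H](C=O)C2`. It is a bridged bicyclic lactone: a six-membered carbocycle spanned by a bridge of two atoms, the carbonyl carbon and the ring oxygen. It has three stereocentres.

Two bonds form. C7-C8 is a new bond that joins the methylene end to the ester-bearing carbon, and C9-C6 is a new bond that joins the formyl-bearing carbon to the carbon on the ring oxygen. C8-C6 drops to a single bond. C7-C1 and C3-C9 each drop to a single bond, and C1-C3 rises to a double bond.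

The level is B3LYP-D3(BJ)/def2-SVP in the gas phase, for geometries and harmonic frequencies too; each reaction energy is the difference between the separate, relaxed molecules of the two sides: what the product side has, less what the reactant side has; throughout this class two molecules become one. This step's reaction energy: -23.3 kcal/mol in electronic energy, -19.1 kcal/mol with zero-point energy; the correction is +4.2 kcal/mol. Every vibration keeps some energy even at absolute zero, its zero-point energy; where two molecules join, part of their translation and rotation turns into new vibrations, which add to the product side's zero-point energy. Across all classes, over 22,029 computed steps in which two molecules become one (none larger than 28 non-hydrogen atoms), the middle one of the corrections is +4.5 kcal/mol; four in five stay between +3.4 kcal/mol and +5.6 kcal/mol; without a class to go by, the estimate is the electronic reaction energy plus 4.5 kcal/mol, give or take 1.1 kcal/mol. That margin comes from the classes counted, most of them cycloadditions, and holds less often outside them. Counting this class alone, 317 steps give a median correction of +4.5 kcal/mol, four in five between +4.1 kcal/mol and +4.9 kcal/mol; the step told here stands inside that range. The reaction energy with zero-point energy of a further step of this class is estimated by its electronic reaction energy plus 4.5 kcal/mol, the margin being 0.4 kcal/mol, that range's farthest reach from its median; the two margins come from how far the corrections scatter; the error of the level itself is in neither. For this step the coarser estimate is -18.8 kcal/mol, the computed value -19.1 kcal/mol: 0.3 kcal/mol away, inside the coarser rule's margin of 1.1 kcal/mol. Worked with the class's median, -23.3 kcal/mol plus 4.5 kcal/mol comes to -18.8 kcal/mol, 0.3 kcal/mol from the computed -19.1 kcal/mol, inside the class's margin of 0.4 kcal/mol; on this step neither rule is the closer.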